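An amino group sits on a methylene carbon next to a conjugated diene in the step `C=[C:9](/[CH:2]=[CH:6]\C)[CH2:3][NH2:1]>>[NH:1]=[CH2:3].C=[C:9]=[CH:2][CH2:6]C`. In this step a carbon-hydrogen bond forms, a carbon-carbon bond breaks, a hydrogen-nitrogen bond breaks, a carbon-carbon single bond becomes a double bond, a carbon-nitrogen single bond becomes a double bond and a carbon-carbon double bond becomes a single bond; the steps of its class, steps that start from one molecule, taken from two public data sets and computed anew, all share this pattern of bonds between the same elements. Of a structure only the changing bonds, and which of them have an atom in common, decide on membership; 10 non-hydrogen atoms is the largest member's size. The reactant `C=[C:9](/[CH:2]=[CH:6]\C)[CH2:3][NH2:1]` is a primary amine: N1 carries two hydrogens, H1 among them, and is bonded to C3. C3 carries two hydrogens and is attached to C9, an internal diene carbon that also bears a terminal methylidene group and C2. C2 carries one hydrogen and is joined by a double bond to C6, the diene end that bears one hydrogen and a methyl group. The N1-H1 bond breaks, and H1 ends up on C6, where the new C6-H1 bond forms. The C3-C9 bond breaks and divides the molecule into two products. C3-N1 rises to a double bond, C9-C2 rises to a double bond, and C2-C6 drops to a single bond. At the saddle point the reacting atoms N1, H1, C6, C2, C9 and C3 form a ring of six atoms. The products are methanimine `[CH2:3]=[NH:1]`, in which N1 bears one hydrogen, and the allene `C=[C:9]=[CH:2][CH2:6]C`, in which C9 bears two double bonds and C6 is a methylene carbon. The two barriers told here count from the minimum at the reactant end of the path; in this class one molecule passes through the saddle point; all at B3LYP-D3(BJ)/def2-SVP in the gas phase, the geometries and harmonic frequencies too. To the electronic barrier is added the change in zero-point energy, the energy that a molecule's vibrations keep even at absolute zero. The electronic barrier of this step, 58.1 kcal/mol, becomes 53.2 kcal/mol with zero-point energy: the correction amounts to -4.9 kcal/mol. In the 44 steps counted for this class the median correction is -4.6 kcal/mol, four in five from -5.4 kcal/mol to -3.5 kcal/mol; this step's correction lies inside that range. Taking 4.6 kcal/mol off the electronic barrier of each of these steps gave the one with zero-point energy to within 1.1 kcal/mol in at least four cases in five: the margin to keep. The rule's answer for this step is 53.5 kcal/mol, the calculated barrier 53.2 kcal/mol; they part by 0.3 kcal/mol: inside the margin.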